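`CCc1ccc[n:2][c:1]1[N:8]=[N+:5]=[N-:3]>>CCc1ccc[n:2]2[c:1]1[n:8][n:5][n:3]2`

`FC(F)c1ccc[n:2][c:1]1[N:8]=[N+:5]=[N-:3]>>FC(F)c1ccc[n:2]2[n:3][n:5][n:8][c:1]12`

The two reactions shown share their class: either one, taken from left to right as drawn, is an azide-tetrazole ring closure.

One group separates the two reactions: the ethyl group of the ethyl member is a difluoromethyl group in the difluoromethyl member. The left-hand side of each reaction is a pyridine ring with an azide chain on C1, the ring carbon bonded to the ring nitrogen N2. That chain runs from N8 through N5 to N3, with a formal positive charge on N5 and a formal negative charge on N3. The right-hand side of each is a neutral fused bicycle, in which a five-membered tetrazole ring of four nitrogen atoms and one carbon atom shares an edge with a six-membered ring. C1 and N2 are the atoms common to both rings. The new bond is N2-N3, which joins the end of the chain to the ring nitrogen and closes the tetrazole ring. No connection between two atoms is gone in either reaction. C1-N8, drawn single on the left-hand side, gains double-bond character in the new ring. The formal charges on N5 and N3 are gone. On both sides of both reactions, the changed group stands on the ring carbon bonded to C1, next to an atom whose bonds change.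

Gas phase and electronic energy are common to the four reaction energies; lower means more negative or less positive, and a lower member is named only where the two differ by more than 1.0 kcal/mol; either member's reaction energy is a difference between the reactant and the product, each at its lowest located minimum: right-hand side less left-hand side; structures are not part of the comparison: reactants and products are those optimised at B3LYP-D3(BJ)/def2-SVP for both levels.

The ethyl member's reaction energy at B3LYP/def2-SVP amounts to 0.2 kcal/mol, the difluoromethyl member's to 2.3 kcal/mol: a difference of 2.1 kcal/mol, and the ethyl member lies lower.

Taken at B3LYP-D3(BJ)/def2-SVP, the reaction energy is -0.3 kcal/mol in the ethyl member's case and 1.8 kcal/mol in the difluoromethyl member's: a difference of 2.1 kcal/mol, and the ethyl member lies lower.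

The difference, the difluoromethyl member's reaction energy less the ethyl member's, is what a formal exchange would cost or give: the difluoromethyl member's reaction forwards together with the ethyl member's backwards.

The shifts from B3LYP/def2-SVP to B3LYP-D3(BJ)/def2-SVP are -0.5 kcal/mol (the ethyl member) and -0.5 kcal/mol (the difluoromethyl member): the difference stays at +2.1 kcal/mol, the same to the tenth.

The count for this class covers 447 pairs built from 391 reactions: a reaction energy shifts by 0.7 kcal/mol in the median, a difference by 0.1 kcal/mol (sizes only); eight in ten differences change by 0.1 kcal/mol at most; a lower member is named at B3LYP/def2-SVP in 166 pairs; at B3LYP-D3(BJ)/def2-SVP that member stays lower in 159, gives way in none, and the call is too close in 7; this pair was itself counted for the class.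

If a further pair from the class is to be judged, the difference at B3LYP/def2-SVP serves as the estimate at B3LYP-D3(BJ)/def2-SVP, to within 0.1 kcal/mol eight times out of ten; the ranking is kept in 159 of 166 ranked pairs; one reaction energy alone shifts by 0.7 kcal/mol in the median, at least double the 0.1 kcal/mol of a difference; agreement between the two settings is counted; the accuracy of either level is a separate matter.

The rule holds exactly here: the difference is the same to the tenth at both settings; the ethyl member stays the lower member, at B3LYP/def2-SVP and at B3LYP-D3(BJ)/def2-SVP.

How often such an estimate holds was counted on some computed cases of the class; for further cases it may hold less often.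

On the same geometries the more reliable ωB97M-V/def2-TZVP gives reaction energies of -6.1 kcal/mol for the ethyl member and -3.8 kcal/mol for the difluoromethyl member. In electronic energy the step for the difluoromethyl member is therefore downhill, not uphill.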